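`F/[CH:7]=[CH:1]/[CH:6]=[CH2:4].COC(=O)[C:8](Cl)=[CH2:3]`

Let us begin with the bonds you have to make and break. C4-C8 forms and C7-C3 forms, and those are the two new bonds. No bond breaks outright in this reaction. C4-C6 drops to a single bond, C1-C7 drops to a single bond and C8-C3 drops to a single bond, while C6-C1 rises to a double bond. Here is all of that in the chloro member: `F/[CH:7]=[CH:1]/[CH:6]=[CH2:4].COC(=O)[C:8](Cl)=[CH2:3]>>COC(=O)[C@@:8]1(Cl)[CH2:4][CH:6]=[CH:1][C@@H:7](F)[CH2:3]1`.

Can you walk round the new ring? Start at C8, go to C4, then C6, C1, C7 and C3, and you are back at C8. As drawn, the product has a six-membered ring with one double bond in it, between C6 and C1. At the transition state the reacting atoms form a ring of six atoms in each of the four members.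

What stays the same from member to member? The diene `[CH2:4]=[CH:6]/[CH:1]=[CH:7]/F` is the same molecule throughout, with its fluorine on C7. In every member the partner has a methylene end, C3, and an atom C8 that bears the ester group.

And what differs? Exactly one group, the other one on C8. In the chloro member the partner is `[CH2:3]=[C:8](Cl)C(=O)OC`, in the bromo member it is `[CH2:3]=[C:8](Br)C(=O)OC`, in the fluoro member `[CH2:3]=[C:8](F)C(=O)OC`, and in the hydroxymethyl member `[CH2:3]=[C:8](CO)C(=O)OC`. Where does that group sit relative to the reacting atoms? Directly on one of them. C8 is the atom that takes up the new bond to C4, and its neighbour C3, which has only hydrogens besides, takes up the new bond to C7.

Now sort the members as drawn. The chloro, bromo and fluoro members put a halogen atom straight onto C8. The hydroxymethyl member puts a carbon there, with the oxygen one atom away from the ring.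

That leaves you with three open questions. How high is the barrier for each member? Which other quantity changes from member to member along with it? And where in the reacting atoms does that quantity sit?

You need the ground rules for the energies at this point: barriers are counted from the separated molecules; unless something else is named they are given in electronic energy, in the gas phase, at ωB97M-V/def2-TZVP//B3LYP-D3(BJ)/def2-SVP.

Take the barriers in pairs, beginning with two of the halogens: the barrier in electronic energy above the separated molecules at ωB97M-V/def2-TZVP//B3LYP-D3(BJ)/def2-SVP in the gas phase for the chloro member, 17.4 kcal/mol, and that for the bromo member, 17.0 kcal/mol, are about the same. The two remaining members form the other pair: the barrier in electronic energy above the separated molecules at ωB97M-V/def2-TZVP//B3LYP-D3(BJ)/def2-SVP in the gas phase for the fluoro member, 18.8 kcal/mol, and that for the hydroxymethyl member, 18.3 kcal/mol, are about the same. Over all four, the calculation arrives at a range of 1.8 kcal/mol between the lowest and the highest value of the barrier in electronic energy above the separated molecules at ωB97M-V/def2-TZVP//B3LYP-D3(BJ)/def2-SVP in the gas phase in the series.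

Now you look at one other quantity at a time. What about the energy between the two sides of the reaction? In rising order of the reaction energy in electronic energy between the separate, relaxed molecules of the two sides at ωB97M-V/def2-TZVP//B3LYP-D3(BJ)/def2-SVP in the gas phase: the bromo member, -50.1 kcal/mol, and the fluoro member, -50.1 kcal/mol, and the chloro member, -49.3 kcal/mol, about the same; the hydroxymethyl member, -48.2 kcal/mol.

Next come the structures at the saddle point, and for those you need one more convention: the bond orders are of Wiberg's kind, in the IAO basis and the charges are IAO charges, at B3LYP-D3(BJ)/def2-SVP.

How far has each new bond come at the transition state? The transition state is early in all four members. Put numbers on the two new bonds, one member at a time. Here, C4-C8 has covered 26% of the way to its product bond order at the transition state of the fluoro member, and C7-C3 has covered 42% of the way to its product bond order. Now the next member: C4-C8 has covered 25% of the way to its product bond order at the transition state of the chloro member, and C7-C3 has covered 44% of the way to its product bond order. For the two members still open, set the new bonds against each other: at the transition state of the bromo member, C4-C8 is less advanced than C7-C3, and at the transition state of the hydroxymethyl member, C7-C3 is further along than C4-C8.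

Leave the bonds now and turn to the two atoms of the partner that take up the new bonds. Begin with the methylene end, the atom with hydrogens on it: in rising order of the charge on C3 at the transition state: the fluoro member, -0.30 e; the bromo member, -0.26 e, and the chloro member, -0.26 e, and the hydroxymethyl member, -0.26 e, about the same. Then go to the atom that carries the group you have been varying, the one place where the four drawn structures differ: in rising order of the charge on C8 at the transition state: the bromo member, -0.12 e; the chloro member, -0.07 e, and the hydroxymethyl member, -0.07 e, about the same; the fluoro member, 0.23 e.

Does the barrier go along with the charge on C8 at the transition state?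

Among the four members, in every pair that differs in both, the lower barrier in electronic energy above the separated molecules at ωB97M-V/def2-TZVP//B3LYP-D3(BJ)/def2-SVP in the gas phase goes with the more negative charge on C8 at the transition state.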